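Start with what is drawn and with the groups at its reacting atoms: `c1ccc(O[C:9]([CH2:4][CH2:3][CH:1]=[CH2:8])=[CH2:7])cc1>>c1ccc(O[C:9](=[CH2:4])[CH2:7][CH2:8][CH:1]=[CH2:3])cc1`. As drawn, from left to right, this step is a Cope rearrangement. What do you see on C9? It is an alkene carbon, and it bears a phenoxy group through oxygen, a double bond to the methylene end C7, and a single bond to the methylene carbon C4. What lies along the rest of the chain? C4 is joined to the methylene carbon C3, C3 to the methine carbon C1, and C1 carries a double bond to the methylene end C8. Put in a row, the reactant is a chain of six carbons, C7, C9, C4, C3, C1, C8, with a double bond at each end. It is a phenyl enol ether, and the phenoxy group is the one substituent on that chain.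

Which bonds change? C3-C4, the single bond in the middle of the chain, breaks. The two methylene ends C8 and C7 join, and C8-C7 forms as the new bond. C1-C3 rises to a double bond, and so does C4-C9. C8-C1 drops to a single bond, and so does C9-C7. What happens to the phenoxy group? It stays on C9, and its oxygen and phenyl ring are the same on both sides of the arrow. At the saddle point the six reacting atoms form a ring, a boat. What is new in the product? C7 and C8 are now the two methylene carbons in the middle of the chain, while C3 and C4 are the methylene ends. Read without labels, the product is the same molecule as the reactant: `C=CCCC(=C)Oc1ccccc1`.

Gas phase, electronic energies, barriers from the reactant at its lowest located minimum; the geometries come from B3LYP-D3(BJ)/def2-SVP. +1.8 kcal/mol: by so much this step's barrier moves from M06-2X/def2-TZVP, 43.7 kcal/mol, to ωB97M-V/def2-TZVP, 45.5 kcal/mol. Its class, 506 steps computed alike, has a median of +2.2 kcal/mol for that change, with eight of ten from +1.8 kcal/mol to +2.8 kcal/mol: this step lies at the lower edge of that span. Add the class's median to a barrier at M06-2X/def2-TZVP: in eight of ten or more of these steps the sum lay within 0.6 kcal/mol of the barrier at ωB97M-V/def2-TZVP; on a next step of the class allow for as much. Held against this step: the sum, 45.9 kcal/mol, lies 0.4 kcal/mol from the barrier at ωB97M-V/def2-TZVP, 45.5 kcal/mol: inside the allowance.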